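Let us write both partners on the board and look at what sits on the reacting atoms. The first partner is `Br[C:9]#[N+:5][O-:8]`: a bromine on C9, then N5 with a formal plus, then O8 with a formal minus. The second partner is `CS(=O)(=O)/[CH:4]=[CH:1]/C`: a methylsulfonyl group on C4, a methyl group on C1, and the double bond C4-C1 between them. Each of these two alkene carbons also holds one hydrogen. The chain of C9, N5 and O8 has two ends, C9 and O8, and the double bond has two ends, C4 and C1. There are exactly two ways to join end to end.

One way is `Br[C:9]#[N+:5][O-:8].CS(=O)(=O)/[CH:4]=[CH:1]/C>>CS(=O)(=O)[C@H:4]1[C:9](Br)=[N:5][O:8][C@@H:1]1C`. Here C9-C4 forms and O8-C1 forms. We call this the methylsulfonyl-bearing carbon at carbon path. The other way is `Br[C:9]#[N+:5][O-:8].CS(=O)(=O)/[CH:4]=[CH:1]/C>>CS(=O)(=O)[C@H:4]1[O:8][N:5]=[C:9](Br)[C@@H:1]1C`. Here C9-C1 forms and O8-C4 forms, and this one goes by the name of the methylsulfonyl-bearing carbon at oxygen path. On either path two bonds form, and the bond between C4 and C1 drops to a single bond in the same step, while the bond between C9 and N5 drops from triple to double. The products are `C[C@H:1]1[O:8][N:5]=[C:9](Br)[C@@H:4]1S(C)(=O)=O` and `C[C@H:1]1[C:9](Br)=[N:5][O:8][C@@H:4]1S(C)(=O)=O`, each a ring of five atoms with N5 between C9 and O8. The bromine stays on C9 in both. The methylsulfonyl-bearing carbon C4 is bonded to C9 in the first ring and to O8 in the second.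

Before any number, let us hear how the forecaster reasoned from the structures alone. The forecaster reasoned that the bromine would make C9 electrophilic and leave O8 as the nucleophilic end. It reasoned that the sulfonyl group would pull density out of the double bond and, mistakenly, that this would leave C4 relatively positive; in a vinyl sulfone the electron-poor end is the far carbon, here C1. It thought that the methyl group would push density toward C1, which is probably also a mistake, since a methyl group on C1 tends to push the π density toward C4. From its mistaken picture of the double bond, the forecaster argued that pairing O8 with C4 and C9 with C1 would suit the charges at both ends. It pictured the oxygen end coming in at a more open angle, and it judged that the methylsulfonyl group would be better tolerated there. The forecaster expected that the methylsulfonyl-bearing carbon at oxygen path would have the lower barrier. It guessed a size for the gap between the two barriers as well.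

Unless something else is named, barriers are counted from the separated molecules and given in electronic energy, in the gas phase, at ωB97M-V/def2-TZVP//B3LYP-D3(BJ)/def2-SVP. Now the barriers. The blind forecast that the methylsulfonyl-bearing carbon at oxygen path would have the lower barrier does not hold: the barrier in electronic energy above the separated molecules at ωB97M-V/def2-TZVP//B3LYP-D3(BJ)/def2-SVP in the gas phase on the methylsulfonyl-bearing carbon at oxygen path, 10.2 kcal/mol, is higher than that on the methylsulfonyl-bearing carbon at carbon path, 8.6 kcal/mol. The blind forecast of 2.0 kcal/mol for the gap by which the methylsulfonyl-bearing carbon at oxygen path would lie below the other, both barriers taken in electronic energy above the separated molecules at ωB97M-V/def2-TZVP//B3LYP-D3(BJ)/def2-SVP in the gas phase, came out 3.6 kcal/mol too large.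

Read across the board, the barrier in electronic energy above the separated molecules at ωB97M-V/def2-TZVP//B3LYP-D3(BJ)/def2-SVP in the gas phase of the methylsulfonyl-bearing carbon at oxygen path lies 1.6 kcal/mol above that of the methylsulfonyl-bearing carbon at carbon path. In the calculation, the methylsulfonyl-bearing carbon at carbon path is favoured over the methylsulfonyl-bearing carbon at oxygen path, of the paths computed.

Where do the two rings stand against the starting molecules? The reaction energy in electronic energy between the separate, relaxed molecules of the two sides at ωB97M-V/def2-TZVP//B3LYP-D3(BJ)/def2-SVP in the gas phase on the methylsulfonyl-bearing carbon at carbon path, -57.2 kcal/mol, and that on the methylsulfonyl-bearing carbon at oxygen path, -57.2 kcal/mol, are about the same.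

What do the saddle points look like? At both transition states the reacting atoms form a ring of five atoms. By bond order is meant the Wiberg bond order in the IAO basis, at B3LYP-D3(BJ)/def2-SVP. The transition state is early in both paths.

We take the forming bonds one path at a time. Start with C9-C4 and O8-C1. C9-C4 has covered 26% of the way to its product bond order at the transition state of the methylsulfonyl-bearing carbon at carbon path, and O8-C1 has covered 26% of the way to its product bond order. At the transition state of the methylsulfonyl-bearing carbon at carbon path, C9-C4 and O8-C1 are about equally far along.

Now C9-C1 and O8-C4. C9-C1 has covered 28% of the way to its product bond order at the transition state of the methylsulfonyl-bearing carbon at oxygen path, and O8-C4 has covered 20% of the way to its product bond order.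

Next we set the two paths side by side, one question at a time. How far have the new bonds come overall? The mean share of their change in bond order that the two forming bonds have made at the transition state of the methylsulfonyl-bearing carbon at carbon path, 26%, and that at the transition state of the methylsulfonyl-bearing carbon at oxygen path, 24%, are about the same. How evenly do the two new bonds form on each path? The synchronicity at the transition state of the methylsulfonyl-bearing carbon at carbon path, 0.99, is larger than that at the transition state of the methylsulfonyl-bearing carbon at oxygen path, 0.83.

We close with a second pair of barriers, from the method that gave the geometries. The barrier in electronic energy above the separated molecules at B3LYP-D3(BJ)/def2-SVP in the gas phase on the methylsulfonyl-bearing carbon at carbon path, 2.6 kcal/mol, is lower than that on the methylsulfonyl-bearing carbon at oxygen path, 4.1 kcal/mol.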